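The reactant `C=[C:6](/[C:8](C)=[CH:7]\C)[N:4](C)N` has three neighbours on N4: a methyl group, an amino group and C6. C6 in turn bears a methylene end and C8. C8 carries a methyl group and is double-bonded to C7, and C7 carries one hydrogen and a methyl group. N4 and C7 are not bonded in the reactant; they stand at the two ends of a chain that runs N4, C6, C8, C7.

The product is drawn as `C=[C:6]1[C-:8](C)[C@@H:7](C)[N@@+:4]1(C)N`. That molecule holds a four-membered ring. Reading across the two drawings, the N4-C7 bond forms and closes the ring, and C8-C7 drops to a single bond. No bond breaks in the drawing. In the product N4 carries a positive formal charge and C8 a negative formal charge, and the methylene end stays on C6. C7 and N4 are both drawn there with a defined stereochemistry.

From these structures one would expect a hard step. The forecaster reasoned that C7 should be a poor electrophile because it bears a methyl group and no electron-withdrawing substituent. The forecaster thought that N4 should be a weak nucleophile because its lone pair would be partly drawn into the C6 double bond. The forecaster argued that the negative charge on C8 could spread through C6 to the methylene end but that this would not pay for full charge separation in the gas phase. The forecaster expected the four-membered ring to demand an awkward geometry as well. The forecaster expected a product of high energy and a late transition state, with the nitrogen-carbon bond nearly formed and the charge largely developed. The forecaster pictured a single motion in which bond formation and charge separation would go together; that path should run in one stage through one transition state.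

The discussion now follows the path from the reactant end toward the product end. Two points of the path are taken up here, each with its energy and with the length and bond order of N4-C7; the other changing bonds are left aside. Barriers are counted from the minimum at the reactant end of the path; unless something else is named they are given in electronic energy, in the gas phase, at B3LYP-D3(BJ)/def2-SVP. Charges are IAO charges and bond orders are Wiberg bond orders in the IAO basis.

The atoms to keep in view are N4 and C7, the pair that closes the ring. 5% into the stretch of the path in which the bonds change, the electronic energy at B3LYP-D3(BJ)/def2-SVP in the gas phase stands at 36.3 kcal/mol above the minimum at the reactant end of the path; N4-C7 is 2.36 Å long (bond order 0.07). Next in view is the progress of the ring closure itself. N4-C7 is half changed at 59% of the stretch of the path in which the bonds change.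

Where does the transition state lie? The transition state comes at 70% of that stretch. How high does the path stand at that saddle point? The calculation gives a barrier in electronic energy above the minimum at the reactant end of the path at B3LYP-D3(BJ)/def2-SVP in the gas phase that comes to 60.9 kcal/mol alongside a barrier in electronic energy above the minimum at the reactant end of the path at ωB97M-V/def2-TZVP//B3LYP-D3(BJ)/def2-SVP in the gas phase that comes to 62.2 kcal/mol. On the height of the climb, the blind forecast of 40.0 kcal/mol for the barrier in electronic energy above the minimum at the reactant end of the path at B3LYP-D3(BJ)/def2-SVP in the gas phase came out 20.9 kcal/mol too low. The blind forecast that the transition state would be late holds: judged by how far the bond changes have come, the transition state is late. As to the shape of the path, the forecast that the path would run in one stage holds: along the path the bonds change in one stage.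

What remains to look at lies beyond the saddle point, and the pair to look at there is again N4 and C7. 76% into the stretch of the path in which the bonds change, the electronic energy at B3LYP-D3(BJ)/def2-SVP in the gas phase stands at 60.6 kcal/mol above the minimum at the reactant end of the path; N4-C7 is 1.82 Å long (bond order 0.64). At 76% of that stretch the path is not yet at its end: the energy there lies 8.5 kcal/mol above the minimum at the product end of the path. The step carries a reaction energy in electronic energy between the minima at the two ends of the path at B3LYP-D3(BJ)/def2-SVP in the gas phase that comes to 52.1 kcal/mol.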